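The reactant `[H]/[N:1]=[CH:8]/[O:6][C:5](C)=O` joins two small units through one oxygen. O6 carries the acetyl carbon C5 on one side and the carbon C8 on the other. C5 bears a methyl group and a doubly bonded oxygen of its own. C8 bears one hydrogen and is doubly bonded to N1, which carries the remaining hydrogen. In the product `CC(=O)NC=O` the acetyl group stands on nitrogen. The labelled equation `[H]/[N:1]=[CH:8]/[O:6][C:5](C)=O>>C[C:5](=O)[NH:1][CH:8]=[O:6]` shows what this takes. C5-N1 forms and C5-O6 breaks. O6-C8 rises to a double bond and C8-N1 drops to a single bond. The four reacting atoms N1, C5, O6 and C8 make up a ring of four atoms in the transition state.

From the structures alone the forecaster reasoned that the lone pair on N1 would reach over to the carbonyl carbon C5. It reasoned that a four-membered arrangement should be costly and, mistakenly, that the lone pair should be partly shared with C8 and O6; in fact this pair lies in the plane of the imine, outside its π system. The forecaster thought that the carbonyl at C5 would accept the pair readily and that O6 would leave as a formyl oxygen. From this balance a barrier was expected that could still be crossed. On the sequence, the forecaster argued that addition to a carbonyl should run ahead of expulsion of the leaving group. It therefore expected an addition phase and a separate elimination phase over one saddle point. The forecaster judged that the step should release energy, and it reasoned that the new bond would have to build up while the old one still held. On these two grounds the transition state was expected in the middle.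

Two conventions are needed for the walk along the path: energies are given in electronic energy at B3LYP-D3(BJ)/def2-SVP in the gas phase, unless something else is named, and a barrier is counted from the minimum at the reactant end of the path. Further, the bond orders are of Wiberg's kind, in the IAO basis.

Where do the two bonds at C5 stand at the reactant end of the stretch? The calculation gives the answer for the old and the new bond alike: at 1% of the stretch of the path in which the bonds change the electronic energy at B3LYP-D3(BJ)/def2-SVP in the gas phase is 3.2 kcal/mol above the minimum at the reactant end of the path, with C5-N1 at 2.50 Å (bond order 0.02), C5-O6 at 1.43 Å (0.86).

The next thing to look at is the top of the path, where the four-membered ring is in place. There the calculation gives a barrier of 20.9 kcal/mol in electronic energy above the minimum at the reactant end of the path at B3LYP-D3(BJ)/def2-SVP in the gas phase. On the same geometry it gives a barrier of 21.6 kcal/mol in electronic energy above the minimum at the reactant end of the path at ωB97M-V/def2-TZVP//B3LYP-D3(BJ)/def2-SVP in the gas phase. As to the height, the blind forecast of 31.0 kcal/mol for the barrier in electronic energy above the minimum at the reactant end of the path at B3LYP-D3(BJ)/def2-SVP in the gas phase came out 10.1 kcal/mol too high. As to the place of the saddle point, the blind forecast that the transition state would be central holds: judged by how far the bond changes have come, the transition state is central.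

Beyond the top the question is where the acetyl carbon ends up between N1 and O6. According to the calculation, at 74% of the stretch of the path in which the bonds change the electronic energy at B3LYP-D3(BJ)/def2-SVP in the gas phase is -3.2 kcal/mol above the minimum at the reactant end of the path, with C5-N1 at 1.47 Å (bond order 0.90), C5-O6 at 2.40 Å (0.03).

Two questions on the course of the path remain. On the sequence of the two bonds at C5, the blind forecast that C5-N1 would change before C5-O6 along the path stays open: the calculation does not settle it. On the number of phases, the forecast that the path would run in two stages does not hold: the path has a single stage.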